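The forecaster pictured six atoms closing into a cyclic arrangement on first seeing the structures. It reasoned that the hydroxyl hydrogen would pass to an oxygen of the small partner while the electrons of the opening ring bond would build the new carbon-carbon bond.

What do the drawn structures show? Partner A is `[H]/N=[C:1]1/C[CH:7]1[OH:5]`, which bears C1, H5, O5 and C7, and partner B is `O=[C:6]=[O:9]`, which bears C6 and O9. In partner A the atoms C1 and C7 share a ring of three carbon atoms. C1 bears the imine nitrogen and C7 bears the hydroxyl group. In the product that ring is gone, C7 has become an aldehyde carbon, and C1 carries a carboxylic acid group. The whole change reads `[H]/N=[C:1]1/C[CH:7]1[OH:5].O=[C:6]=[O:9]>>[H]/N=[C:1](/C[CH:7]=[O:5])[C:6](=O)[OH:9]`.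

Which bonds must change? C6-C1 forms and O9-H5 forms. C1-C7 breaks and O5-H5 breaks. C7-O5 rises to a double bond, and C6-O9 drops to a single bond.

How high did the forecaster put the barrier? The forecaster reasoned that opening the small ring would push the reaction toward the product. The forecaster thought that the small partner would be a poor electrophile toward a neutral molecule. It reasoned that the negative character developing at C1 would find only weak support from the imine group. The forecaster concluded that the release from the ring would reduce the cost of such a transfer but should leave a good part of it standing.

What did it expect of the geometry? The forecaster reasoned that the accepting oxygen would be only weakly basic, so the hydrogen transfer should trail the ring opening. The new carbon-carbon bond was expected to be still long at the saddle point. The hydroxyl bond should be stretched, the forecaster thought, but should remain unbroken. The forecaster judged that a reaction pushed so strongly toward the product should not have a late saddle point, and it guessed a central one.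

Now to the energy, with its convention: barriers are counted from the separated molecules; unless something else is named they are given in electronic energy, in the gas phase, at M06-2X/def2-TZVP//B3LYP-D3(BJ)/def2-SVP. On the geometry-level functional alone the calculation finds a barrier in electronic energy above the separated molecules at B3LYP-D3(BJ)/def2-SVP in the gas phase that comes to 32.8 kcal/mol. A second functional on the same geometry yields a barrier in electronic energy above the separated molecules at ωB97M-V/def2-TZVP//B3LYP-D3(BJ)/def2-SVP in the gas phase that comes to 43.5 kcal/mol. The reference value is a barrier in electronic energy above the separated molecules at M06-2X/def2-TZVP//B3LYP-D3(BJ)/def2-SVP in the gas phase that comes to 43.9 kcal/mol. On the height of the climb, the blind forecast of 37.0 kcal/mol for the barrier in electronic energy above the separated molecules at M06-2X/def2-TZVP//B3LYP-D3(BJ)/def2-SVP in the gas phase lies 6.9 kcal/mol under the calculated value.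

How long is the new carbon-carbon bond at the saddle point? The optimised structure has a C6-C1 distance of 2.23 Å at the transition state, against a C6-C1 distance of 1.54 Å at the product end of the path. The blind forecast of 2.05 Å for C6-C1 at the transition state is 0.18 Å shorter than the calculated value.

And the hydroxyl bond? It starts from an O5-H5 distance of 0.97 Å at the reactant end of the path, and the saddle point shows an O5-H5 distance of 1.08 Å at the transition state. For this bond, the forecast of 1.12 Å for O5-H5 is 0.04 Å longer than the calculated value and counts as a hit.

The other two bonds of the six-membered ring of reacting atoms complete the geometry. The computed saddle point has a C1-C7 distance of 1.99 Å and an O9-H5 distance of 1.36 Å.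

How far have the bonds come? A word on terms: by bond order is meant the Wiberg bond order in the IAO basis, by charge the IAO charge, at B3LYP-D3(BJ)/def2-SVP. For the ring bond, C1-C7 has made 63% of its change in bond order at the transition state, and for the hydroxyl bond, O5-H5 has made 40% of its change in bond order. On the forming side, C6-C1 has made 37% of its change in bond order, and O9-H5 has made 37% of its change in bond order. In the calculation, on average the four forming and breaking bonds stand at 44% of their change in bond order. As to where the saddle point lies on the path, the blind forecast that the transition state would be central holds: the saddle point is central.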